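`Brc1ccc(/[CH:7]=[CH:5]/[CH2:2][O:8][CH:4]=[CH2:3])cc1>>Brc1ccc([C@@H:7]([CH2:3][CH:4]=[O:8])[CH:5]=[CH2:2])cc1`

`N#CC/[CH:7]=[CH:5]/[CH2:2][O:8][CH:4]=[CH2:3]>>N#CC[C@H:7]([CH2:3][CH:4]=[O:8])[CH:5]=[CH2:2]`

The two reactions shown share their class: either one, taken from left to right as drawn, is a Claisen-type [3,3]-sigmatropic rearrangement of an allyl vinyl or allyl aryl ether, sulfide or amine.

The same labelled chain of six atoms, C3, C4, O8, C2, C5 and C7, runs through the left-hand side of both the 4-bromophenyl member and the cyanomethyl member. On that side each molecule is an ether: O8 links a vinyl unit, with its double bond between C3 and C4, to an allyl unit, attached through C2, with its double bond between C5 and C7. On the right-hand side each molecule is an aldehyde that also carries a terminal alkene. For both members, the right-hand side has the new bond C3-C7, and O8-C2 is gone. C4-O8 rises to a double bond, and so does C2-C5. C3-C4 drops to a single bond, and so does C5-C7. The one group changed stands on C7, an atom whose bonds change, on both sides of each reaction. C7 is an alkene carbon on the left and a saturated carbon bonded to C3 and C5 on the right. In the 4-bromophenyl member, a ring carbon joins the group to C7, and the bromine stands further off, at the para position. In the cyanomethyl member, a methylene carbon joins the group to C7, and the cyano group stands further off, on that methylene carbon.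

Either member's reaction energy is a difference between the reactant and the product, each at its lowest located minimum: right-hand side less left-hand side; the four numbers rest on the structures optimised in the gas phase; what is compared throughout is the electronic reaction energy at B3LYP-D3(BJ)/def2-SVP; lower means more negative or less positive, and a lower member is named only where the two differ by more than 1.0 kcal/mol. In the gas phase the 4-bromophenyl member shows a reaction energy of -12.0 kcal/mol, the cyanomethyl member one of -17.5 kcal/mol; the two differ by 5.5 kcal/mol, with the cyanomethyl member the lower. The reaction energies in a conductor-like polarizable continuum model of acetonitrile are -12.8 kcal/mol (the 4-bromophenyl member) and -17.5 kcal/mol (the cyanomethyl member); the two differ by 4.7 kcal/mol, with the cyanomethyl member the lower. The cyanomethyl member's reaction energy less the 4-bromophenyl member's equals the energy of an exchange on paper, in which the cyanomethyl member's reaction runs forwards and the 4-bromophenyl member's backwards. Between the gas phase and the conductor-like model of acetonitrile the shifts in reaction energy are -0.8 kcal/mol for the 4-bromophenyl member, 0.0 kcal/mol for the cyanomethyl member; the difference reads -5.5 kcal/mol in the gas phase and -4.7 kcal/mol in the conductor-like model of acetonitrile and so changes by 0.8 kcal/mol. The count for this class covers 1,477 pairs built from 1,515 reactions: signs aside, the median is 1.1 kcal/mol for a reaction energy's shift and 0.5 kcal/mol for a difference's change, and 1.1 kcal/mol bounds the change in eight pairs out of ten; a lower member is named in the gas phase in 1,083 pairs; in the conductor-like model of acetonitrile that member stays lower in 952, gives way in none, and the call is too close in 131; this pair is part of that count. On a further pair from this class, the difference in the conductor-like model of acetonitrile can be put equal to the one in the gas phase, a rule that is off by 1.1 kcal/mol or less eight times out of ten; the lower member stays the lower in 952 of 1,083 pairs that can be ranked; for a single reaction energy the median shift is 1.1 kcal/mol, two times the difference's 0.5 kcal/mol or more; the accuracy of the continuum model is not what these counts test. The rule, applied to this pair, misses by 0.8 kcal/mol, within the 1.1 kcal/mol allowed; the cyanomethyl member stays the lower member, in the gas phase and in the conductor-like model of acetonitrile.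

How often such an estimate holds was counted on some computed cases of the class; for further cases it may hold less often.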